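`C/[N+:3]([O-:8])=[CH:1]/C#N.N#C[C:2]#[C:6]C#N>>C[N:3]1[O:8][C:6](C#N)=[C:2](C#N)[C@H:1]1C#N`

`C=C/[CH:1]=[N+:3](/C)[O-:8].N#C[C:2]#[C:6]C#N>>C=C[C@@H:1]1[N:3](C)[O:8][C:6](C#N)=[C:2]1C#N`

Taken from left to right as drawn, the one reaction is a 1,3-dipolar cycloaddition of a nitrone to an alkyne and so is the other.

Same in both reactions: the alkyne on the left, with C2 and C6 joined by a triple bond and a cyano group on each of them, and the nitrone frame of the other left-hand molecule, where N3 carries a methyl group and O8 and is double-bonded to C1, and C1 carries a hydrogen. The left-hand side of each member is these two separate molecules, with a formal plus charge on N3 and a formal minus charge on O8. The right-hand side of each member is one neutral molecule, a five-membered ring of C1, C2, C6, O8 and N3. Two bonds form, C1-C2 and O8-C6, in the cyano member and the vinyl member alike. No link between two atoms is gone. C1-N3 drops to a single bond, and C2-C6 drops from a triple to a double bond. The one changed group sits on C1: a cyano group in the cyano member, a vinyl group in the vinyl member. That puts it directly on an atom whose bonds change, on both sides. On the right, C1 is a ring carbon bonded to N3 and C2.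

The reaction energies compared are electronic ones, from the single level B3LYP-D3(BJ)/def2-SVP; one definition serves both members: right-hand side less left-hand side, taken between the separate, relaxed molecules of the two sides; structures are not part of the comparison: reactants and products are the gas-phase ones in both media; lower means more negative or less positive, and a lower member is named only where the two differ by more than 1.0 kcal/mol.

Taken in the gas phase, the reaction energy is -39.9 kcal/mol in the cyano member's case and -41.0 kcal/mol in the vinyl member's; the difference comes to 1.1 kcal/mol, and the lower value belongs to the vinyl member.

The reaction energies in a conductor-like polarizable continuum model of acetonitrile are -36.7 kcal/mol (the cyano member) and -38.9 kcal/mol (the vinyl member): a difference of 2.2 kcal/mol, and the vinyl member lies lower.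

Subtracting the cyano member's reaction energy from the vinyl member's gives the energy of a formal exchange: the vinyl member's reaction forwards, the cyano member's backwards.

As the medium changes, the cyano member's reaction energy shifts by +3.2 kcal/mol, the vinyl member's by +2.1 kcal/mol; that takes the difference from -1.1 kcal/mol to -2.2 kcal/mol: a change of 1.1 kcal/mol.

Within the class (301 counted pairs from 307 reactions), a pair's difference changes by a median of 0.4 kcal/mol, against 5.4 kcal/mol for a reaction energy alone, both as sizes; in eight pairs out of ten the change is 1.0 kcal/mol or less; of 193 pairs with a lower member in the gas phase, that member is still the lower in the conductor-like model of acetonitrile in 174, the other one in none, and the call is too close in 19; this pair is part of that count.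

In the case of one more pair from this class, the difference in the gas phase is kept as the estimate in the conductor-like model of acetonitrile, with 1.0 kcal/mol either way covering eight cases out of ten; in 174 of the 193 ranked pairs the lower member stays the same; single reaction energies are shifted at least twice as much, 5.4 kcal/mol against 0.4 kcal/mol in the median; the 1.0 kcal/mol reflects how the differences scatter, not how accurate the continuum model is.

Held against that rule, this pair's difference changes by 1.1 kcal/mol, outside the rule's 1.0 kcal/mol; the vinyl member stays the lower member, in the gas phase and in the conductor-like model of acetonitrile.

How often such an estimate holds was counted on some computed cases of the class; for further cases it may hold less often.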